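`COC(=O)c1ccc([C:4](=O)[O:5]/[CH:2]=[N:1]/C)cc1>>COC(=O)c1ccc([C:4](=O)[N:1](C)[CH:2]=[O:5])cc1`

`C/[N:1]=[CH:2]/[O:5][C:4](=O)c1cccc(C(F)(F)F)c1>>C[N:1]([CH:2]=[O:5])[C:4](=O)c1cccc(C(F)(F)F)c1`

Taken from left to right as drawn, each of the two reactions is a Mumm rearrangement.

Same in the 4-(methoxycarbonyl)phenyl member and the 3-(trifluoromethyl)phenyl member: the four labelled atoms N1, C2, O5 and C4, with a methyl group on N1, a hydrogen on C2 and a carbonyl oxygen on C4. Left-hand side, for both: an open chain with N1 double-bonded to C2, and O5 bridging C2 and the carbonyl carbon C4. Right-hand side, for both: N1 is the branch point, bonded to its methyl group, to C2 and to C4. C2 and O5 now make a formyl group on N1, and C4 is the second carbonyl carbon on that nitrogen.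

Bond changes, told once for both members: N1-C4 forms and O5-C4 breaks. C2-O5 rises to a double bond, and C2-N1 drops to a single bond.

The one group that is changed is the aryl group on C4. In the 4-(methoxycarbonyl)phenyl member it is a phenyl ring with a methoxycarbonyl group para to the ring carbon bonded to C4. In the 3-(trifluoromethyl)phenyl member it is a phenyl ring with a trifluoromethyl group meta to that ring carbon. On each side of the arrow the aryl group stands directly on C4, an atom whose bonds change. The ring substituent itself is further off, with ring carbons between it and C4.

Lower means more negative or less positive, and a lower member is named only where the two differ by more than 1.0 kcal/mol; neither the kind of energy nor the medium changes: each number is an electronic reaction energy in the gas phase; at neither level is a structure relaxed again: reactants and products stand as optimised at B3LYP-D3(BJ)/def2-SVP; for both members the reaction energy is taken between the reactant and the product, each at its lowest located minimum, right-hand side less left-hand side.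

For the reaction energy at M06-2X/def2-TZVP the calculation returns -17.3 kcal/mol for the 4-(methoxycarbonyl)phenyl member and -15.9 kcal/mol for the 3-(trifluoromethyl)phenyl member: the 4-(methoxycarbonyl)phenyl member is lower in reaction energy by 1.4 kcal/mol.

At ωB97M-V/def2-TZVP the 4-(methoxycarbonyl)phenyl member shows a reaction energy of -17.8 kcal/mol, the 3-(trifluoromethyl)phenyl member one of -16.4 kcal/mol; the 4-(methoxycarbonyl)phenyl member's reaction energy is the lower of the two, by 1.4 kcal/mol.

The difference, the 3-(trifluoromethyl)phenyl member's reaction energy less the 4-(methoxycarbonyl)phenyl member's, is itself a reaction energy: that of a formal exchange, the 3-(trifluoromethyl)phenyl member's reaction run forwards and the 4-(methoxycarbonyl)phenyl member's run backwards.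

As the level changes, the 4-(methoxycarbonyl)phenyl member's reaction energy shifts by -0.5 kcal/mol, the 3-(trifluoromethyl)phenyl member's by -0.5 kcal/mol: the difference stays at +1.4 kcal/mol, the same to the tenth.

In this class, where 141 pairs of 117 reactions are counted, 0.2 kcal/mol is the median size of a difference's change, 0.3 kcal/mol that of a reaction energy's shift; in eight pairs out of ten the change is 0.9 kcal/mol or less; ranking is possible at M06-2X/def2-TZVP for 108 pairs: at ωB97M-V/def2-TZVP the ranking comes out the same in 105, opposite in none, too close to call in 3; this pair is one of the pairs counted for the class.

Looking ahead to the next pair of this class, the difference at M06-2X/def2-TZVP serves as the estimate at ωB97M-V/def2-TZVP, to within 0.9 kcal/mol eight times out of ten; of the 108 ranked pairs the ranking survives in 105; a difference changes by 0.2 kcal/mol in the median, a reaction energy on its own shifts by 0.3 kcal/mol: more, though not twice as much; the accuracy of either level is not what these counts test.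

In this pair the difference is the same to the tenth at both settings, within the rule's 0.9 kcal/mol; the ranking is the same both times: the 4-(methoxycarbonyl)phenyl member lies lower at M06-2X/def2-TZVP and at ωB97M-V/def2-TZVP.

How often such an estimate holds was counted on some computed cases of the class; for further cases it may hold less often.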